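`COC(OC)c1cc[c:4]([O:5]/[CH:1]=[N:6]/C)nc1`

Trust only what the drawing shows. C4 is a ring carbon of a pyridine, bonded directly to the ring nitrogen, and it carries O5. O5 links C4 to C1, a carbon with a single hydrogen, and C1 is double-bonded to N6. N6 bears a methyl group. An acetal carbon with two methoxy groups stands on the ring, across from C4.

The step as drawn is `COC(OC)c1cc[c:4]([O:5]/[CH:1]=[N:6]/C)nc1>>COC(OC)c1cc[c:4]([N:6](C)[CH:1]=[O:5])nc1`. As drawn, from left to right, this step is a Chapman rearrangement. The drawing demands this much: C4-N6 forms and C4-O5 breaks, C1-N6 drops to a single bond, and O5-C1 rises to a double bond. On the right of the arrow N6 carries C4, C1 and its methyl group, and O5 is bonded to C1 alone.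

What should one make of that from the structures alone? The forecaster reasoned that the ring nitrogen next to C4 should absorb the charge that N6 brings in. It expected C4-N6 to form ahead of the cleavage of C4-O5. The path should then pass through an addition-like region and expel O5, in two stages. The transition state should lie midway in geometry. The forecaster judged that the closed arrangement of N6, C1, O5 and C4 should cost energy, and that the ring nitrogen and the new carbonyl should pay part of it back.

Now the path itself. The setting, unless another is named: electronic energy, B3LYP-D3(BJ)/def2-SVP, the gas phase, with a barrier measured from the minimum at the reactant end of the path. Bond orders are Wiberg bond orders in the IAO basis.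

Where does the transition state lie? The transition state comes at 35% of the stretch of the path in which the bonds change. What do C4-N6 and C4-O5 look like at that point? Once 35% of the stretch of the path in which the bonds change lies behind, the electronic energy at B3LYP-D3(BJ)/def2-SVP in the gas phase has come to 38.7 kcal/mol above the minimum at the reactant end of the path; C4-N6 measures 1.85 Å (bond order 0.48), C4-O5 measures 1.73 Å (0.53).

How high is that saddle point? The calculation gives a barrier of 40.1 kcal/mol in electronic energy above the minimum at the reactant end of the path at ωB97M-V/def2-TZVP//B3LYP-D3(BJ)/def2-SVP in the gas phase. Beside it stands a barrier of 38.7 kcal/mol in electronic energy above the minimum at the reactant end of the path at B3LYP-D3(BJ)/def2-SVP in the gas phase. The blind forecast of 32.0 kcal/mol for the barrier in electronic energy above the minimum at the reactant end of the path at B3LYP-D3(BJ)/def2-SVP in the gas phase was 6.7 kcal/mol too low.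

On the place of the saddle point between the two ends, the blind forecast that the transition state would be central holds: early or late is judged here by the bond orders: on average the two forming and breaking bonds have come 45% of their way at the transition state (early under 40%, late over 60%), which makes it central; the place on the way, in per cent of the stretch, is a second measure.

Do the two bonds on C4 keep pace? At the transition state, C4-N6 and C4-O5 are about equally far along. C4-N6 reaches half of its change at 38% of the stretch of the path in which the bonds change. C4-O5 reaches half of its change at 38% of that stretch. The blind forecast that C4-N6 would change before C4-O5 along the path stays open: the calculation does not settle it.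

And the profile as a whole? The forecast that the path would run in two stages does not hold: the path has a single stage.

What is left of C4-O5 at the next point worth checking? Once 76% of the stretch of the path in which the bonds change lies behind, the electronic energy at B3LYP-D3(BJ)/def2-SVP in the gas phase has come to 1.4 kcal/mol above the minimum at the reactant end of the path; C4-N6 measures 1.49 Å (bond order 0.92), C4-O5 measures 2.26 Å (0.04). From the point at 76% of that stretch the energy has 26.4 kcal/mol yet to fall to the minimum at the product end of the path. The step has a reaction energy of -25.0 kcal/mol in electronic energy between the minima at the two ends of the path at B3LYP-D3(BJ)/def2-SVP in the gas phase.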